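What could the forecaster see, and what was hidden from it? It saw two drawn molecules, the list of bonds that change, and the kind of energy asked for. It saw no length, no bond order and no energy. The whole reaction is `C=C[N:7]=[N+:5]=[N-:6].CC[C:4]#[C:8]C(=O)OC>>C=C[n:7]1[n:5][n:6][c:8](C(=O)OC)[c:4]1CC`, and partner A is `C=C[N:7]=[N+:5]=[N-:6]`, which bears N5, N6 and N7, and partner B is `CC[C:4]#[C:8]C(=O)OC`, which bears C4 and C8. As drawn, N7 carries the vinyl group and N6 is the free end of the three-nitrogen chain. C8 carries the ester group and C4 the ethyl group. N7-C4 forms and N6-C8 forms, so a five-membered ring closes in the product.

How did the reasoning run from there? The forecaster reasoned that an uncatalysed addition of this kind should be a slow thermal process. It thought that a single ester group would help the triple bond only partly, and that the ethyl group would not help at all. The vinyl group was expected to make partner A somewhat less reactive. The forecaster assumed a weakly bound complex as the starting point, and it guessed the barrier from these considerations. On the geometry, the forecaster pictured both new bonds as still long at the saddle point. It expected N6-C8 to be the shorter of the two and N7-C4 the longer, and it reasoned that the ethyl group and the polarisation of the triple bond would cause this. The forecaster judged that the partners would be only a little distorted there, and it concluded that the transition state would be early.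

What has to be known first is the geometry of the saddle point, where the reacting atoms form a ring of five atoms. The optimised structure has an N7-C4 distance of 2.15 Å at the transition state. On this bond, the forecast of 2.25 Å for N7-C4 was 0.10 Å too long, which counts as a hit. How long is the other contact? The same structure shows an N6-C8 distance of 2.21 Å. The forecast of 2.15 Å for N6-C8 was 0.06 Å too short, which counts as a hit. The guess that N6-C8 would be the shorter of the two did not hold, however, as N7-C4 is slightly shorter.

A length alone does not tell how much bonding exists, and a definition is needed before asking: bond orders are Wiberg bond orders in the IAO basis and charges are IAO charges, at B3LYP-D3(BJ)/def2-SVP. By that measure, the bond order of N7-C4 at the transition state, 0.28, and that of N6-C8, 0.27, are about the same. Set against the product, the two forming bonds have made 22% of their change in bond order on average at the transition state. As to where on the path the saddle point lies, the blind forecast that the transition state would be early holds: this is an early transition state.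

What does it cost to bring each partner into shape? In the calculation, the electronic distortion energy of partner A at B3LYP-D3(BJ)/def2-SVP in the gas phase, 17.5 kcal/mol, is larger than that of partner B, 8.7 kcal/mol. Against that cost stands an electronic interaction energy of -12.9 kcal/mol between the two distorted partners at the transition state at B3LYP-D3(BJ)/def2-SVP in the gas phase.

How high is the climb, and from where is it counted? A convention comes before any answer: what follows is electronic energy at B3LYP-D3(BJ)/def2-TZVP on geometries from B3LYP-D3(BJ)/def2-SVP in the gas phase wherever nothing else is named, with each barrier counted from the complex of the two partners. The computed profile then has a barrier of 22.3 kcal/mol in electronic energy above the complex of the two partners at B3LYP-D3(BJ)/def2-TZVP//B3LYP-D3(BJ)/def2-SVP in the gas phase. For this quantity, the blind forecast of 22.0 kcal/mol for the barrier in electronic energy above the complex of the two partners at B3LYP-D3(BJ)/def2-TZVP//B3LYP-D3(BJ)/def2-SVP in the gas phase was 0.3 kcal/mol too low, which counts as a hit.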